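`[CH2:1]1[CH2:6][CH2:4][C@H:2]([CH2:3][N:5]1S(=O)(c1ccc(cc1)S(=O)(=O)C1CC1)=O)[C:7](=O)N1CCC(F)(CC1)F`

A: The ring C2-C3-N5-C1-C6-C4 is what moves here, in `[CH2:1]1[CH2:6][CH2:4][C@H:2]([CH2:3][N:5]1S(=O)(c1ccc(cc1)S(=O)(=O)C1CC1)=O)[C:7](=O)N1CCC(F)(CC1)F`.

B: What sits on that ring?

A: N5 carries a sulfonyl group, which leads to a benzene ring with a second sulfonyl group on its opposite side, and that second group ends in a cyclopropyl ring. C2 carries a hydrogen and C7, an amide carbonyl carbon. The amide nitrogen belongs to another piperidine ring, with two fluorines on the carbon across from that nitrogen. C1, C3, C4 and C6 are plain methylene carbons, and C3 links N5 to C2.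

B: What kind of motion are we following?

A: The motion is a piperidine ring moving out of its chair.

B: The drawing gives the bonds and the configuration at C2, and it leaves the shape open. Which chair is the start, where does the ring go, and what does N5 do along the way?

A: Let us take the shapes first.

B: Agreed, and where do they come from?

A: The origin of both energies and geometries is the neural network potential OrbMol v2. The chair is the one in which C7 on C2 is equatorial. The ring begins as a chair and ends as a boat-like form.

B: How far does the ring pucker along that path?

A: The total pucker of the ring moves from 0.55 Å through 0.53 Å at the top of the barrier to 0.73 Å.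

B: And N5, with its sulfonyl group attached?

A: At the top of the barrier the total of the bond angles around N5 comes to 354°; it is about 355° in the chair and about 355° in the boat-like form. The potential was trained to match ωB97M-V/def2-TZVPD.

B: Now the energies. How tall is the climb?

A: Barriers start from the starting minimum, in gas-phase electronic energy. Leaving the chair costs a 9.1 kcal/mol barrier. A single starting conformer lies behind the barrier.

B: And where does the climb end?

A: The step ends 3.6 kcal/mol above its start. The boat-like form faces a return barrier of 5.5 kcal/mol.

B: What stays open on this map?

A: Other ways out of this chair, and the other chair, were not computed.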